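In the reactant `CC(=O)OC[C:4]1([Cl:2])[N:3]=[N:5]1`, the ring carbon C4 bears the chlorine atom Cl2 and a methylene group, and that methylene group carries the acetate ester through its oxygen. The reaction as drawn is `CC(=O)OC[C@:4]1([Cl:2])[N:3]=[N:5]1>>CC(=O)OC[C:4][Cl:2].[N:3]#[N:5]`. The step drawn here, read from left to right, is a loss of dinitrogen from a diazirine to a carbene. The ring of the reactant has three atoms, C4, N3 and N5, with a double bond between N3 and N5. The nitrogen atoms N3 and N5 carry no substituent. Both ring bonds to carbon, C4-N3 and C4-N5, break in this step. The two nitrogen atoms leave as `N#N`, now joined by a triple bond. In the product `CC(=O)OC[C:4][Cl:2]`, C4 is the carbene carbon and bears two substituents, Cl2 and the methylene group. Gas phase, electronic energies, barriers from the reactant at its lowest located minimum; the geometries come from B3LYP-D3(BJ)/def2-SVP. This step's barrier is 32.2 kcal/mol at B3LYP/def2-SVP and 31.8 kcal/mol at B3LYP-D3(BJ)/def2-SVP: it moves by -0.4 kcal/mol. For that change the class's median is -0.2 kcal/mol over 57 steps computed alike; eight of ten lie between -0.9 kcal/mol and +0.7 kcal/mol; this step lies inside that span. A small median move, -0.2 kcal/mol: the allowance is what to mind; for a next step of this class computed alike, add the class's median to its barrier at B3LYP/def2-SVP and allow 0.9 kcal/mol either way for the barrier at B3LYP-D3(BJ)/def2-SVP: it held in eight of ten or more of these steps. With nothing added this step's barrier at B3LYP/def2-SVP lies 0.4 kcal/mol from the one at B3LYP-D3(BJ)/def2-SVP; the class's median brings it to 32.0 kcal/mol, which is 0.2 kcal/mol off: within the allowance. The 57 steps counted include this step.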